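`C[C@@H:9]1[CH:4]=[C:5](Br)[CH2:1][S:8]1(=O)=O`

Two bonds have to break, C9-S8 and C1-S8, and both of them end at the sulfur S8; in the same step C9-C4 and C5-C1 each rise to a double bond, and C4-C5 drops to a single bond. The whole change is written `C[C@@H:9]1[CH:4]=[C:5](Br)[CH2:1][S:8]1(=O)=O>>C/[CH:9]=[CH:4]/[C:5](Br)=[CH2:1].O=[S:8]=O`. The starting material, `C[C@@H]1C=C(Br)CS1(=O)=O`, is a five-membered ring of four carbons and one sulfur; with its labels it is `C[C@@H:9]1[CH:4]=[C:5](Br)[CH2:1][S:8]1(=O)=O`. Going round the ring from the sulfur, S8 is joined to C9, C9 to C4, C4 to C5 by the ring's one double bond, C5 to C1, and C1 back to S8. S8 carries two oxygens, each by a double bond. C9 is a stereocentre and carries a methyl group and one hydrogen. C1 is a plain methylene with two hydrogens, so the two carbons that hold the sulfur differ by that methyl group. C4 carries one hydrogen and C5 carries a bromine atom. C4 lies between C9 and C5, so the methyl group and the bromine stand on carbons one atom apart.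

Two molecules come out of the one ring, and every atom of the starting material ends up in one of them. S8 leaves with its two oxygens as sulfur dioxide, `O=S=O`. The four carbons stay joined as an open chain, the diene `C=C(Br)/C=C/C`, labelled `C/[CH:9]=[CH:4]/[C:5](Br)=[CH2:1]`. C1 is now the methylene end of the chain, with its two hydrogens. C5 still holds the bromine and stands next to C1. C4 keeps its hydrogen and links the two double bonds. C9 keeps its hydrogen and its methyl group, and that methyl group forms the other end of the chain. C9 is a stereocentre in the ring and a double-bond carbon in the diene, where the methyl group and C5 are drawn trans to each other.

As drawn, this reaction is a cheletropic loss of sulfur dioxide from a 3-sulfolene to a diene; a card of that class is counted over 36 such reactions that we have computed ourselves, each with a path that joins its two ends; all of them are computed here along the path that forms the new stereogenic double bond in the (E) form, start from a 3-sulfolene with groups at position 2 or 5 and at position 3 or 4, and vary in the group on a double-bond carbon of 3-sulfolene, with a fixed methyl group on the saturated ring carbon on the far side of the double bond. At ωB97M-V/def2-TZVP//B3LYP-D3(BJ)/def2-SVP in the gas phase, all energies are electronic; a barrier counts from the minimum at the reactant end of the path. Eight of ten barriers of the card lie between 31.3 kcal/mol and 33.3 kcal/mol; the median is 32.4 kcal/mol. The card's test on itself: each member is left out in turn and given the median of the others; the mean absolute error is 0.7 kcal/mol, and 97% of the estimates lie within two kcal/mol. The card's estimate for this reaction, made without it, comes to 32.4 kcal/mol. The calculation gives a barrier of 32.6 kcal/mol. Against the card's middle eight tenths this barrier lies inside the span. At 0.2 kcal/mol too low, the estimate's miss is smaller than the card's mean error of 0.7 kcal/mol. At the saddle point, C9-S8: between 2.42 Å and 2.48 Å in eight of ten of the card's reactions, 2.46 Å by the card's estimate, 2.44 Å in the calculation; C1-S8: between 2.10 Å and 2.20 Å in eight of ten of the card's reactions, 2.14 Å by the card's estimate, 2.17 Å in the calculation. By how far its bonds have changed, this is a central transition state.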